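`C[C:5](=[S:7])[O:1][c:4]1ccc(-c2cc(F)cc(F)c2)cc1`

Both reactions carry one aryl ring from oxygen to sulfur within a single molecule, and the reacting centre is drawn alike in the two. A methyl group sits on the thiocarbonyl carbon C5, S7 is double-bonded to C5, and O1 joins C5 to the ring carbon C4. The 3,5-difluorophenyl member shows the reaction as drawn: `C[C:5](=[S:7])[O:1][c:4]1ccc(-c2cc(F)cc(F)c2)cc1>>C[C:5]([S:7][c:4]1ccc(-c2cc(F)cc(F)c2)cc1)=[O:1]`. C4-S7 forms and C4-O1 breaks, while O1-C5 rises to a double bond and C5-S7 drops to a single bond. In the product of each reaction, the ring stands on sulfur and C5 carries a carbonyl oxygen.

What differs is one group on that ring. The reactant of the 3,5-difluorophenyl member is `C[C:5](=[S:7])[O:1][c:4]1ccc(-c2cc(F)cc(F)c2)cc1`, and the cyclopropyl member has a three-membered carbon ring in the corresponding place, `C[C:5](=[S:7])[O:1][c:4]1ccc(C2CC2)cc1`. In both, the group stands para to C4, across the ring from the carbon where the two bonds change. It sits on no atom that gains or loses a bond, and on no neighbour of such an atom.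

Two questions are open. What happens to the barrier when one group is exchanged for the other at this remote site? And what does each transition state look like around C4?

Unless the sentence names something else, read every energy as electronic energy at ωB97M-V/def2-TZVP on geometries from B3LYP-D3(BJ)/def2-SVP in the gas phase and every barrier as measured from the reactant at its lowest located minimum. For the exchange of the group, from the cyclopropyl member to the 3,5-difluorophenyl member the barrier in electronic energy above the reactant at its lowest located minimum at ωB97M-V/def2-TZVP//B3LYP-D3(BJ)/def2-SVP in the gas phase goes down by 1.6 kcal/mol, from 44.9 kcal/mol to 43.3 kcal/mol.

Now the saddle points themselves. Bond orders are Wiberg bond orders in the IAO basis, at B3LYP-D3(BJ)/def2-SVP. The group stands on the ring that holds C4, and both bonds under change meet at that carbon. How far has the breaking C4-O1 come in each member, how far the forming C4-S7, and how evenly do the two change? Set side by side, the two members are about the same in the mean share of their change in bond order that the two forming and breaking bonds have made, the share of its change in bond order that C4-S7 has made, the share of its change in bond order that C4-O1 has made and the synchronicity, all at the transition state. Inside the cyclopropyl member, at the transition state of the cyclopropyl member, C4-O1 and C4-S7 are about equally far along.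

Where on the path do the two saddle points stand? The transition state is central in both members.

There remains the end of the path, where the ring stands on S7 and O1 is the carbonyl oxygen on C5. For the whole step, the reaction energy in electronic energy between the reactant and the product, each at its lowest located minimum at ωB97M-V/def2-TZVP//B3LYP-D3(BJ)/def2-SVP in the gas phase for the cyclopropyl member, -12.4 kcal/mol, and that for the 3,5-difluorophenyl member, -12.1 kcal/mol, are about the same.

The pair of barriers comes once again from the geometry calculation itself: the barrier in electronic energy above the reactant at its lowest located minimum at B3LYP-D3(BJ)/def2-SVP in the gas phase for the cyclopropyl member, 42.7 kcal/mol, is higher than that for the 3,5-difluorophenyl member, 41.2 kcal/mol.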